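I start with what is drawn. The reactant is `c1cncc([C:6]([S:8][CH2:9][CH:5]=[CH2:4])=[CH2:7])c1`. C6 carries a pyridyl ring, the sulfur S8 and the terminal methylene C7. S8 is tied through the methylene C9 to an allyl unit, C9, C5, C4. The product is `c1cncc([C:6](=[S:8])[CH2:7][CH2:4][CH:5]=[CH2:9])c1`.

I commit to the bond changes. C7-C4 forms. S8-C9 breaks. C6-S8 rises to a double bond, and so does C9-C5. C7-C6 drops to a single bond, and so does C5-C4. The reacting atoms make a ring of six at the transition state, and its shape is a boat.

Now the expectation. The forecaster reasoned that sulfur's long, weak bond to carbon should make the cleavage easy. It reasoned that the pyridyl ring would stabilise whatever character develops at C6. Against that, the forecaster argued that the boat would suffer from eclipsing along the new bond, and that it should lie above a chair. For the reaction energy, the forecaster thought that a strong carbon-carbon double bond would be traded for a weak carbon-sulfur double bond. It thought that conjugation of the thiocarbonyl with the ring would recover part of what is given up, so it expected a mildly downhill step.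

I need a convention: energies are given in electronic energy at ωB97M-V/def2-TZVP//B3LYP-D3(BJ)/def2-SVP in the gas phase, unless something else is named, and a barrier is counted from the reactant at its lowest located minimum. The calculation finds a 31.7 kcal/mol barrier in electronic energy above the reactant at its lowest located minimum at ωB97M-V/def2-TZVP//B3LYP-D3(BJ)/def2-SVP in the gas phase. On the height of the saddle point, the blind forecast of 29.0 kcal/mol for the barrier in electronic energy above the reactant at its lowest located minimum at ωB97M-V/def2-TZVP//B3LYP-D3(BJ)/def2-SVP in the gas phase was 2.7 kcal/mol too low.

Next I change the kind of energy, one step at a time. For the zero-point term, going from electronic energy to electronic energy with zero-point energy at B3LYP-D3(BJ)/def2-SVP in the gas phase moves the barrier, counted from the reactant at its lowest located minimum, by 0.3 kcal/mol, which counts as about the same. For the thermal term, going from electronic energy to enthalpy at B3LYP-D3(BJ)/def2-SVP in the gas phase moves the barrier, counted from the reactant at its lowest located minimum, by 0.9 kcal/mol, which counts as about the same. With entropy included I get a 32.3 kcal/mol barrier in free energy (harmonic, 1 atm) above the reactant at its lowest located minimum at ωB97M-V/def2-TZVP//B3LYP-D3(BJ)/def2-SVP in the gas phase.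

What about soft vibrations? After Grimme, each vibration's entropy is placed between that of a harmonic oscillator and that of a free rotor, nearer the rotor the softer the vibration, while zero-point energy and enthalpy stay harmonic. That treatment yields a 32.1 kcal/mol barrier in free energy (low modes after Grimme, 1 atm) above the reactant at its lowest located minimum at ωB97M-V/def2-TZVP//B3LYP-D3(BJ)/def2-SVP in the gas phase. Changing the standard state leaves me with a 32.1 kcal/mol barrier in free energy (low modes after Grimme, 1 M) above the reactant at its lowest located minimum at ωB97M-V/def2-TZVP//B3LYP-D3(BJ)/def2-SVP in the gas phase.

Then the starting point. The path itself ends in a minimum of its own, and counting there I have a 29.6 kcal/mol barrier in electronic energy above the minimum at the reactant end of the path at ωB97M-V/def2-TZVP//B3LYP-D3(BJ)/def2-SVP in the gas phase.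

Finally the two sides of the step. The computed balance is a reaction energy in electronic energy between the separate, relaxed molecules of the two sides at ωB97M-V/def2-TZVP//B3LYP-D3(BJ)/def2-SVP in the gas phase that comes to -1.8 kcal/mol. The blind forecast of -8.0 kcal/mol for the reaction energy in electronic energy between the separate, relaxed molecules of the two sides at ωB97M-V/def2-TZVP//B3LYP-D3(BJ)/def2-SVP in the gas phase was 6.2 kcal/mol too low.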